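I am looking at the step `O=[S:10]1(=O)[CH2:2][CH:8]=[CH:3][C:1](c2cccc(C(F)(F)F)c2)=[CH:4][CH2:6]1>>O=[S:10]=O.FC(F)(F)c1cccc(/[C:1](=[CH:3]/[CH:8]=[CH2:2])[CH:4]=[CH2:6])c1`: which bonds go, and how high is the barrier?

Let us begin with the drawing. The reactant is a seven-membered ring. Its sulfur, S10, carries two oxygens and has a methylene end on each side, C2 and C6. Next to C2 stands C8, which is doubly bonded to C3. Next to C6 stands C4, which is doubly bonded to C1. C1 bears the aryl ring, and that ring carries a trifluoromethyl group. C3 and C1 are joined by a single bond, so the two ring double bonds are conjugated as drawn.

Two bonds break, C2-S10 and C6-S10, and sulfur dioxide leaves. Comparing the two sides of the drawing, C2-C8, C3-C1 and C4-C6 rise to double bonds, while C8-C3 and C1-C4 drop to single bonds. As drawn, from left to right, this step is a cheletropic loss of sulfur dioxide from a 2,7-dihydrothiepine 1,1-dioxide to a hexa-1,3,5-triene whose middle double bond is cis along the chain.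

What would one expect from these structures alone? The forecaster reasoned that the step would run through a single transition state in one stage. The forecaster expected C6-S10 to break ahead of C2-S10 because partial radical or anionic character at C6 would spread over C4 and C1 to the aryl group. C2 should have no comparable stabilization. The forecaster reasoned that the energy change would be close to thermoneutral or mildly endothermic and that this would place the transition state near the middle of the path. The forecaster thought that conjugation of the new triene with the aryl ring would make the loss easier, and it guessed a figure for the barrier.

Now to the calculation. The level is B3LYP-D3(BJ)/def2-SVP in the gas phase and the energies are given in electronic energy, unless something else is named; a barrier is counted from the minimum at the reactant end of the path. By bond order is meant the Wiberg bond order in the IAO basis.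

Look at C2-S10 and C6-S10 along the path. 2% into the stretch of the path in which the bonds change, the electronic energy at B3LYP-D3(BJ)/def2-SVP in the gas phase stands at 5.6 kcal/mol above the minimum at the reactant end of the path; C2-S10 is 1.86 Å long (bond order 0.70), C6-S10 is 1.95 Å long (0.65).

Where does the transition state lie? The transition state comes at 49% of the stretch of the path in which the bonds change. The blind forecast that the transition state would be central does not hold: judged by how far the bond changes have come at the transition state, 65% on average (under 40% early, over 60% late), the transition state is late; the per cent of the stretch says where it lies on the way, which is another measure.

Do the two carbon-sulfur bonds change together or one after the other? C6-S10 is half changed at 33% of the stretch of the path in which the bonds change, and C2-S10 is half changed at 45% of that stretch. At the transition state, C6-S10 is further along than C2-S10. As to the sequence of the two bonds, the blind forecast that C6-S10 would change before C2-S10 along the path has the numbers leaning in its favor: they put C6-S10 ahead, though not by enough on every measure for a firm call.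

How high is the barrier? The calculation arrives at a barrier in electronic energy above the minimum at the reactant end of the path at ωB97M-V/def2-TZVP//B3LYP-D3(BJ)/def2-SVP in the gas phase that comes to 37.2 kcal/mol. Beside it stands a barrier in electronic energy above the minimum at the reactant end of the path at B3LYP-D3(BJ)/def2-SVP in the gas phase that comes to 20.1 kcal/mol. The blind forecast of 27.0 kcal/mol for the barrier in electronic energy above the minimum at the reactant end of the path at B3LYP-D3(BJ)/def2-SVP in the gas phase lies 6.9 kcal/mol over the calculated value.

And the shape of the path? The blind forecast that the path would run in one stage holds: the path runs in one stage.

Return now to C2-S10 and C6-S10. 97% into the stretch of the path in which the bonds change, the electronic energy at B3LYP-D3(BJ)/def2-SVP in the gas phase stands at 15.9 kcal/mol above the minimum at the reactant end of the path; C2-S10 is 2.71 Å long (bond order 0.09), C6-S10 is 2.96 Å long (0.03). At 97% of that stretch the path is not yet at its end: the energy there lies 3.3 kcal/mol above the minimum at the product end of the path. The calculation finds a reaction energy of 12.6 kcal/mol in electronic energy between the minima at the two ends of the path at B3LYP-D3(BJ)/def2-SVP in the gas phase. This step's reaction energy is better taken from ωB97M-V/def2-TZVP, which on the same geometries gives +23.2 kcal/mol.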